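The forecaster thought of one chain closing on itself when it saw this drawing: `CNC(=O)[C:6](COC/[CH:9]=[CH:4]/[CH:3]=[CH2:5])=[CH2:1]>>CNC(=O)[C@:6]12COC[C@@H:9]1[CH:4]=[CH:3][CH2:5][CH2:1]2`.

The step drawn here, read from left to right, is an intramolecular Diels-Alder reaction.

Reading the left side of the drawing, C5, C3, C4 and C9 make up a run of four carbons with double bonds at C5-C3 and C4-C9, and C5 is a methylene end. The double bond C1-C6 lies at the far end of the chain. C1 is a second methylene end, and C6 bears the methyl amide group. A link of three atoms, carbon, oxygen and carbon, joins C9 to C6. Two bonds form, C5-C1 and C9-C6. C3-C4 rises to a double bond, while C5-C3, C4-C9 and C1-C6 each drop to a single bond. The product has a six-membered carbon ring fused to a five-membered ring that holds the oxygen.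

The forecaster reasoned that the amide carbonyl would activate the alkene it is attached to. It also reasoned that the unsubstituted end of that alkene should carry the larger orbital coefficient, so the bond from C1 to C5 should be the shorter one at the transition state. The forecaster expected the bond from C9 to C6 to trail, because C6 would become a quaternary centre and the short link would resist close approach there. The forecaster judged that closing the five-membered ring would push the barrier up. It concluded that the barrier should be moderate, with the help of the carbonyl weighed against the difficulty of the quaternary end. The forecaster pictured a central transition state, with a short C5-C1 bond and a long C9-C6 bond.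

Now to the calculation: what follows is electronic energy with zero-point energy at ωB97M-V/def2-TZVP on geometries from B3LYP-D3(BJ)/def2-SVP in the gas phase, with each barrier counted from the minimum at the reactant end of the path, wherever nothing else is named. The path has a single stage. For the climb from the open chain, the calculation arrives at a 22.2 kcal/mol barrier at ωB97M-V/def2-TZVP//B3LYP-D3(BJ)/def2-SVP in the gas phase, in electronic energy with zero-point energy, above the minimum at the reactant end of the path. The blind forecast of 24.5 kcal/mol for the barrier in electronic energy with zero-point energy above the minimum at the reactant end of the path at ωB97M-V/def2-TZVP//B3LYP-D3(BJ)/def2-SVP in the gas phase came out 2.3 kcal/mol too high. The whole step, from open chain to fused rings, comes to a -30.1 kcal/mol reaction energy at ωB97M-V/def2-TZVP//B3LYP-D3(BJ)/def2-SVP in the gas phase, in electronic energy with zero-point energy, between the minima at the two ends of the path.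

Next comes the geometry of the saddle point. The two rings meet at the C9-C6 bond, and the two atoms on those carbons that lie in neither ring are on opposite sides of it, so the ring fusion is trans. The carbonyl group on C6 is s-cis, with its oxygen on the same side of its bond to C6 as the double bond C1-C6.

Now for the distances across the two new bonds. The optimised structure has a C5-C1 distance of 2.22 Å at the transition state. The forecast of 2.15 Å for C5-C1 came out 0.07 Å too short, which counts as a hit. Across the other gap it has a C9-C6 distance of 2.28 Å. The forecast of 2.45 Å for C9-C6 came out 0.17 Å too long. For scale, the finished bonds in the calculation stand at a C5-C1 distance of 1.55 Å at the product end of the path and a C9-C6 distance of 1.56 Å.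

The bond orders come next: bond orders are Wiberg bond orders in the IAO basis and charges are IAO charges, at B3LYP-D3(BJ)/def2-SVP. The two new bonds show a C5-C1 bond order of 0.39 at the transition state and a C9-C6 bond order of 0.27. The three old double bonds show a C5-C3 bond order of 1.51, a C4-C9 bond order of 1.51 and a C1-C6 bond order of 1.48. The middle of the four-carbon run stands at a C3-C4 bond order of 1.36.

Put on a scale from start to finish, C5-C1 stands at 39% of its change in bond order, and C9-C6 stands at 29% of its change in bond order. On average the two forming bonds stand at 34% of their change in bond order. The blind forecast that the transition state would be central does not hold: the transition state is early.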